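Let us start where the forecaster started, with nothing on the board but the two drawn molecules. The forecaster thought at once of a cycloaddition in which a three-atom unit adds across a triple bond. Before we follow that thought we fix the names: partner A is `[CH2-:7][N+:6]#[C:1]c1ccc(OC)cc1`, which bears C1, N6 and C7, and partner B is `[CH:4]#[C:3]CC`, which bears C3 and C4. As drawn, C1 carries the methoxyphenyl ring and a triple bond to N6, N6 has a formal positive charge, and C7 is a methylene end with a formal negative charge. In the other molecule C3 carries the ethyl group and C4 carries only a hydrogen. The whole change, with its labels, is `COc1ccc([C:1]#[N+:6][CH2-:7])cc1.CC[C:3]#[CH:4]>>CC[C:3]1=[CH:4][CH2:7][N:6]=[C:1]1c1ccc(OC)cc1`. Two bonds form, C1-C3 and C7-C4, and the product `CCC1=CCN=C1c1ccc(OC)cc1` holds a five-membered ring.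

Now the reasoning from the structures alone. The forecaster reasoned that the three-atom unit would act as the nucleophilic side and that the alkyne would offer no special help. It reasoned that the highest occupied orbital of the three-atom unit should weigh mainly on the methylene end (probably a mistake, since in a nitrile ylide like this one that orbital usually weighs more on the nitrile carbon, C1), and that the lowest empty orbital of the alkyne should weigh mainly on the unsubstituted carbon. The bond between the methylene end and that unsubstituted carbon was therefore expected to be the shorter contact at the saddle point. The bond between the aryl-bearing and the ethyl-bearing carbons was expected to be stretched much further there. On the height of the climb, the forecaster argued that a very reactive partner should keep the electronic cost down, but that bringing two molecules into one would add an entropy cost to the free energy. On the place of the saddle point, the forecaster pictured a triple bond only slightly lengthened and a three-atom unit only slightly bent. It reasoned that a strongly energy-releasing ring closure should push the saddle point toward the reactants.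

So much for what the eye can do; we turn to the optimised saddle point and take the contacts one at a time. The contact that joins the aryl-bearing carbon to the ethyl-bearing carbon appears as C1-C3 at 2.50 Å at the transition state. On this distance, the forecast of 2.62 Å for C1-C3 is 0.12 Å longer than the calculated value and counts as a hit. The contact at the methylene end is next, and the geometry has C7-C4 at 2.42 Å. The forecast of 2.20 Å for C7-C4 is 0.22 Å shorter than the calculated value. For scale we write beside them the values where the ring is closed, C1-C3 at 1.50 Å at the product end of the path and C7-C4 at 1.50 Å.

Lengths tell us where the atoms are; how far has the bonding itself come? One convention before we write anything further on the board: bond orders are Wiberg bond orders in the IAO basis and charges are IAO charges, at B3LYP-D3(BJ)/def2-SVP. For the two new contacts, the bond order of C1-C3 at the transition state, 0.20, and that of C7-C4, 0.23, are about the same. The old bonds are also worth a look, and we find C3-C4 with a bond order of 2.64 at the transition state and C7-N6 with a bond order of 1.48. Measured against the whole change, the two forming bonds have made 20% of their change in bond order on average. As for the course of the path, along the path the bonds change in one stage. Where the saddle point lies is then the question, and the blind forecast that the transition state would be early holds: this is an early transition state.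

A glance at the electrons that move between the two molecules: partner A has given up 0.10 e of charge at the transition state, and partner B has taken up 0.10 e of charge at the transition state. At the methylene end we can follow one atom, with -0.29 e on C7 at the reactant end of the path and -0.22 e on C7 at the transition state.

What is left is the energy, and here too we say once how we count: barriers are counted from the separated molecules; unless something else is named they are given in free energy (low modes after Grimme, 1 M), in the gas phase, at ωB97M-V/def2-TZVP//B3LYP-D3(BJ)/def2-SVP. For the reaction as a whole the calculation gives a reaction energy in free energy (low modes after Grimme, 1 M) between the separate, relaxed molecules of the two sides at ωB97M-V/def2-TZVP//B3LYP-D3(BJ)/def2-SVP in the gas phase that comes to -75.1 kcal/mol. The climb to the saddle point comes out as a barrier in free energy (low modes after Grimme, 1 M) above the separated molecules at ωB97M-V/def2-TZVP//B3LYP-D3(BJ)/def2-SVP in the gas phase that comes to 20.9 kcal/mol. Against that height, the blind forecast of 18.0 kcal/mol for the barrier in free energy (low modes after Grimme, 1 M) above the separated molecules at ωB97M-V/def2-TZVP//B3LYP-D3(BJ)/def2-SVP in the gas phase lies 2.9 kcal/mol under the calculated value.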